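What is the barrier of the step `c1(OCc2cccc(Cl)c2)ccc(cc1)C[N:4](C)CC(=O)N.[CH3:6][Cl:5]>>O=C(C[N+:4]([CH3:6])(C)Cc1ccc(OCc2cc(ccc2)Cl)cc1)N.[Cl-:5]`, given that one saddle point can be quoted as several correct numbers?

N4-C6 forms and C6-Cl5 breaks. N4 is the nitrogen of the substrate, bonded to a methyl group, to a methylene that carries the primary amide and to a benzylic methylene on the ring. C6 is the carbon of the chloromethane. In the product N4 carries four carbon substituents and a formal positive charge, and Cl5 is a chloride ion. As drawn, the step is a substitution of halide by a tertiary amine. One saddle point lies between these two sides. How high is it, in which kind of energy, and counted from where?

To answer, the zero is the isolated molecules, with gas-phase electronic energy, if nothing else is said. The origin of both energies and geometries is OrbMol v2, which is a neural network potential. On that footing the step has a barrier that comes to 29.4 kcal/mol above the separated molecules, in electronic energy. The barrier comes from one initial conformer.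

What does the kind of energy do to this number? The next kind available here is free energy, with low modes after Grimme. In that treatment each vibration's entropy lies between that of a harmonic oscillator and that of a free rotor, the softer vibrations standing closer to the rotor, while zero-point energy and enthalpy stay harmonic. Free energy (low modes treated after Grimme, 298 K, 1 atm) in place of electronic energy raises the barrier counted from the separated molecules by 13.5 kcal/mol. The step now carries a barrier that comes to 42.9 kcal/mol above the separated molecules, in free energy.

And the zero? Two partners offer two of them: the separated molecules, and the minimum that the two partners form with each other. From the complex of the two partners the electronic barrier is 5.2 kcal/mol higher than from the separated molecules. The same saddle point carries a barrier that comes to 34.6 kcal/mol above the complex of the two partners, in electronic energy. Beside that number stands a barrier that comes to 37.0 kcal/mol above the complex of the two partners, in free energy. The potential approximates ωB97M-V with def2-TZVPD.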